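The question is how high the barrier of the step `CO[c:3]1[cH:9][cH:6]o[cH:2]1.COC(=O)OC[CH:1]=[O:5]>>COC(=O)OC[C@@H:1]1[C@@H:6]2O[C@@H:2]([C:3](OC)=[CH:9]2)[O:5]1` stands at each of several levels of theory, on one set of optimised structures.

Two bonds have to be made, C6-C1 and C2-O5, and no bond has to be broken outright. C1-O5 is the carbon-oxygen double bond of the aldehyde, and it drops to a single bond. In the five-membered ring of the reactant, C2 and C6 are the two carbons joined to the ring oxygen, and C3, next to C2, carries the methoxy group. C6-C9 drops to a single bond, C3-C2 drops to a single bond, and C9-C3 rises to a double bond. The ring oxygen stays in place as a bridge between C2 and C6. In the product, C1, C6, C9, C3, C2 and O5 make a ring of six atoms, and C1 carries the methylene group that links it to the carbonate.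

The step drawn here, read from left to right, is a hetero-Diels-Alder reaction of a diene with a heterodienophile.

The transition state is exo, and its reacting atoms form a ring of six atoms. The saddle point and the minima on both sides were optimised at B3LYP-D3(BJ)/def2-SVP, and every other level here is a single point on those structures. Three things stay open. What barrier does the geometry's own level give? What do the other levels give on the same structures? And by how much does each of them differ from the geometry's own number?

To read the numbers, unless the sentence names something else, read every energy as electronic energy at B3LYP-D3(BJ)/def2-SVP in the gas phase and every barrier as measured from the separated molecules. The step faces a barrier that comes to 19.8 kcal/mol in electronic energy above the separated molecules at B3LYP-D3(BJ)/def2-SVP in the gas phase. The first single point, on the same basis set, yields a barrier that comes to 26.1 kcal/mol in electronic energy above the separated molecules at B3LYP/def2-SVP//B3LYP-D3(BJ)/def2-SVP in the gas phase. The second, on another basis set, yields a barrier that comes to 24.2 kcal/mol in electronic energy above the separated molecules at B3LYP/6-31G(d)//B3LYP-D3(BJ)/def2-SVP in the gas phase. The third, with another functional and another basis set, yields a barrier that comes to 22.3 kcal/mol in electronic energy above the separated molecules at ωB97X-D/6-311+G(d,p)//B3LYP-D3(BJ)/def2-SVP in the gas phase.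

The two ends of the step can be taken in the same order. The geometry's own level assigns the step a -2.4 kcal/mol reaction energy in electronic energy between the separate, relaxed molecules of the two sides at B3LYP-D3(BJ)/def2-SVP in the gas phase. The first single point assigns it a 3.5 kcal/mol reaction energy in electronic energy between the separate, relaxed molecules of the two sides at B3LYP/def2-SVP//B3LYP-D3(BJ)/def2-SVP in the gas phase. The second has a 0.7 kcal/mol reaction energy in electronic energy between the separate, relaxed molecules of the two sides at B3LYP/6-31G(d)//B3LYP-D3(BJ)/def2-SVP in the gas phase. The third has a -4.7 kcal/mol reaction energy in electronic energy between the separate, relaxed molecules of the two sides at ωB97X-D/6-311+G(d,p)//B3LYP-D3(BJ)/def2-SVP in the gas phase.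

That leaves the differences in the barrier, again in the same order. For the first single point, at B3LYP-D3(BJ)/def2-SVP, in electronic energy, the D3(BJ) dispersion term lowers the barrier, counted from the separated molecules, by 6.3 kcal/mol. For the second, with B3LYP-D3(BJ)/def2-SVP as the reference, B3LYP/6-31G(d)//B3LYP-D3(BJ)/def2-SVP gives a barrier, counted from the separated molecules, that is 4.4 kcal/mol higher, in electronic energy in the gas phase. For the third, with B3LYP-D3(BJ)/def2-SVP as the reference, ωB97X-D/6-311+G(d,p)//B3LYP-D3(BJ)/def2-SVP gives a barrier, counted from the separated molecules, that is 2.5 kcal/mol higher, in electronic energy in the gas phase.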